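Here is the reaction on the board: `CO[C:6]1=[C:2](OC)[C@H:7](C)[C:3]1=O>>CO[C:6](/[C:2](OC)=[CH:7]/C)=[C:3]=O`.

Which bonds have to be made and broken? One bond breaks, C3-C7, and no new bond forms between atoms that were apart. Three more bonds change their order: C3-C6 rises to a double bond, C2-C7 rises to a double bond, and C6-C2 drops to a single bond.

Now read the reactant with me. You have a four-membered ring of carbons, running C6, C2, C7, C3 and back to C6. C3 carries the carbonyl oxygen. C6 and C2 share the double bond of the ring, and each of them bears a methoxy group. C7 bears a methyl group and one hydrogen, and it is the stereocentre of the molecule.

What do you find on the other side? An open chain, with no ring left. C3 now has a double bond to C6 and a double bond to its oxygen, so that end of the molecule is a ketene. C6 keeps its methoxy group and is joined to C2 by a single bond. C2 keeps its methoxy group and has a double bond to C7, which keeps its methyl group and its hydrogen. C7 is a stereocentre no longer.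

How many electron pairs have to find a new place? Two: the pair of the C3-C7 bond and the second pair of the C6-C2 double bond. No hydrogen moves and no methoxy group comes off, so reactant and product are isomers.

What does this opening of the ring cost?

Energies are electronic, at B3LYP-D3(BJ)/def2-SVP; the barrier is counted from the minimum at the reactant end of the path; each number in a solvent rests on single points at the gas-phase geometries and is set against the gas phase; 0.5 kcal/mol or less counts as about the same.

For the breaking of C3-C7 the calculation gives a barrier of 26.6 kcal/mol in the gas phase.

Acetonitrile raises the barrier by 1.2 kcal/mol in the conductor-like model and raises it by 1.6 kcal/mol in SMD.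

Toluene raises the barrier by 0.7 kcal/mol in the conductor-like model and raises it by 1.2 kcal/mol in SMD.

In the conductor-like model the barrier comes out about the same in acetonitrile and in toluene: 0.5 kcal/mol apart.

By charge is meant the IAO charge.

The labelled atoms are the four carbons as drawn, C3 with the carbonyl oxygen, C7 with the methyl group, C2 and C6 with the methoxy groups, and the bonds that change at them are C3-C7, C3-C6, C2-C7 and C6-C2.

At the transition state the labelled atoms bear about as much charge, signs aside, as at the reactant end of the path.

Take 100 steps computed alike whose labelled atoms bear about as much charge, signs aside, at the transition state: acetonitrile in the conductor-like model lowers the barrier in 48 of them, leaves it about the same in 35 and raises it in 17; this step is among the 17 with the higher barrier; in SMD acetonitrile raises this step's barrier.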